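`C[C:9]([CH:1]=[CH2:6])=[CH2:5].N#C[C:4]#[CH:3]`

The group on C9 is methyl in `C[C:9]([CH:1]=[CH2:6])=[CH2:5]` and phenylthio in `c1ccc(S[C:9]([CH:1]=[CH2:6])=[CH2:5])cc1`. The partner of both dienes is `N#C[C:4]#[CH:3]`, with its cyano group on C4 and a hydrogen on C3. For the methyl member the reaction as drawn is `C[C:9]([CH:1]=[CH2:6])=[CH2:5].N#C[C:4]#[CH:3]>>C[C:9]1=[CH:1][CH2:6][CH:3]=[C:4](C#N)[CH2:5]1`. The bonds C6-C3 and C5-C4 form in the same step and close a six-membered ring. As drawn, C1-C9 rises to a double bond, while C6-C1 and C9-C5 drop to single bonds and C3-C4 drops from a triple to a double bond. C9 itself forms no new bond. It is joined to C5, which does, so the one change sits next to a reacting atom.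

What should this change do to the barrier? The forecaster reasoned that the barrier should depend mainly on how well the diene donates electron density at its termini, with C5 mattering most. Methyl was expected to donate weakly. The sulfur lone pair of the phenylthio group was expected to donate much more strongly. Sulfur should also stabilise the charge separation as C4 approaches C5. The forecaster thought that the aryl ring would draw some density back from sulfur, and it judged that the activation by sulfur would still dominate. The forecaster concluded that the phenylthio member would have the lower barrier. It guessed the size of the gap as well.

Unless something else is named, an energy here is an electronic energy at ωB97M-V/def2-TZVP on geometries from B3LYP-D3(BJ)/def2-SVP in the gas phase and a barrier is counted from the separated molecules. The blind forecast that the phenylthio member would have the lower barrier holds: the barrier in electronic energy above the separated molecules at ωB97M-V/def2-TZVP//B3LYP-D3(BJ)/def2-SVP in the gas phase for the methyl member, 20.0 kcal/mol, is higher than that for the phenylthio member, 18.3 kcal/mol. On the size of the gap, the blind forecast of 2.0 kcal/mol for the gap by which the phenylthio member would lie below the other, both barriers taken in electronic energy above the separated molecules at ωB97M-V/def2-TZVP//B3LYP-D3(BJ)/def2-SVP in the gas phase, came out 0.3 kcal/mol too large, which counts as a hit. With the phenylthio group on C9, the barrier in electronic energy above the separated molecules at ωB97M-V/def2-TZVP//B3LYP-D3(BJ)/def2-SVP in the gas phase of the phenylthio member lies 1.7 kcal/mol below that of the methyl member.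

What do the transition states look like? For this question, by bond order is meant the Wiberg bond order in the IAO basis, by charge the IAO charge, at B3LYP-D3(BJ)/def2-SVP. The transition state is early in both members. C5-C4 forms next to C9, and C6-C3 forms at the other end of the diene. For the methyl diene, C6-C3 is further along than C5-C4 at the transition state of the methyl member.

How evenly do the two new bonds form in each member? Here the synchronicity at the transition state of the methyl member, 0.72, is smaller than that at the transition state of the phenylthio member, 0.78. Across the reacting carbons and the forming bonds, the two members are about the same in the mean share of their change in bond order that the two forming bonds have made, the charge on C6, the charge on C5, the charge on C3 and the charge on C4, all at the transition state.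

Where does the step end? In the ring products, the reaction energy in electronic energy between the separate, relaxed molecules of the two sides at ωB97M-V/def2-TZVP//B3LYP-D3(BJ)/def2-SVP in the gas phase for the methyl member, -69.0 kcal/mol, and that for the phenylthio member, -69.8 kcal/mol, are about the same.

One look remains, at the barriers once more: the barrier in electronic energy above the separated molecules at B3LYP-D3(BJ)/def2-SVP in the gas phase for the phenylthio member, 12.2 kcal/mol, is lower than that for the methyl member, 13.8 kcal/mol.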